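`C[c:2]1[c:4](O)o[cH:8][cH:5]1`

Which bond has to be made between C4 and C8, and which bonds change their order among C4-C2, C2-C5 and C8-C5, in the step `C[c:2]1[c:4](O)o[cH:8][cH:5]1>>C[C:2]1=[CH:5][CH:8]2O[C:4]21O`? A carbon-carbon bond forms, an aromatic carbon-carbon bond becomes a double bond, two aromatic carbon-carbon bonds become single bonds and two aromatic carbon-oxygen bonds become single bonds: this pattern the step shares with the other members of its class, steps that start from one molecule, all from a public data set, all recomputed at one level. The sorting looks at the changing bonds and at which of them share an atom, at nothing beyond in the molecule; the members hold up to 10 non-hydrogen atoms. The reactant is a furan, a ring of five atoms in which the ring oxygen stands between C4 and C8. C4 bears a hydroxyl group besides the ring oxygen, C2 bears a methyl group, C8 bears a hydrogen besides the ring oxygen, and C5 bears a hydrogen. In the reactant C4 and C8 are linked through the ring oxygen on one side and through C2 and C5 on the other. Reactant and product have the same atoms, and the step is an isomerisation of one molecule. C4-C8 forms across the ring. C4-C2 drops to a single bond, C8-C5 drops to a single bond, and C2-C5 rises to a double bond. The product is bicyclic: a carbon ring of four atoms, C2, C5, C8 and C4, shares C4-C8 with a three-membered ring of C4, C8 and the oxygen. C4 now bears the hydroxyl group, the oxygen, C2 and C8; C8 bears a hydrogen, the oxygen, C4 and C5; the double bond has the methyl group on C2 and a hydrogen on C5. In this class one molecule passes through the saddle point; its barriers here are measured from the minimum at the reactant end of the path, at B3LYP-D3(BJ)/def2-SVP, on that level's own geometries and harmonic frequencies, the gas ideal at 1 atm, 298.15 K. Three terms lead from the electronic barrier to the free energy of activation: zero-point energy, thermal enthalpy, and minus the temperature times the entropy, each as a change. In free energy the barrier of this step reads 91.7 kcal/mol, in electronic energy 94.0 kcal/mol: they differ by the correction, -2.3 kcal/mol. Counted over 57 of the class's steps, the correction has a median of -2.7 kcal/mol; the middle four fifths reach from -3.5 kcal/mol to -1.8 kcal/mol; the step told here lies inside that range. A margin of 0.9 kcal/mol around the electronic barrier less 2.7 kcal/mol took in at least four in five of these steps: keep it for a further step. 94.0 kcal/mol less 2.7 kcal/mol leaves 91.3 kcal/mol; computed: 91.7 kcal/mol; the gap, 0.4 kcal/mol, lies inside the margin.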